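We put the step on the board, `Cl[C:5]#[N+:1][O-:9].CO[C@H](C)[CH:4]=[O:2]>>CO[C@H](C)[C@H:4]1[O:9][N:1]=[C:5](Cl)[O:2]1`, and start from the bonds. C5-O2 and O9-C4 are the two new bonds. What gets broken is a share of two multiple bonds: O2-C4 drops to a single bond, and C5-N1 goes from triple to double as drawn. C5 keeps its chlorine, C4 keeps its side chain with the methoxy group, and the product ring holds C4, O9, N1, C5 and O2, five atoms as drawn.

As drawn, from left to right, this step is a 1,3-dipolar cycloaddition of a nitrile oxide to a carbonyl group.

How high is the climb to the saddle point? And when we say "the barrier", which of several correct numbers do we mean? We need a convention before we can answer. Unless something else is named, an energy here is an electronic energy at ωB97M-V/def2-TZVP on geometries from B3LYP-D3(BJ)/def2-SVP in the gas phase, and a barrier is counted from the separated molecules.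

On that footing, the calculation finds a barrier of 8.4 kcal/mol in electronic energy above the separated molecules at ωB97M-V/def2-TZVP//B3LYP-D3(BJ)/def2-SVP in the gas phase. That is our starting rung, and we now walk along the kinds of energy. Adding the vibrational ground state, we write a barrier of 9.8 kcal/mol in electronic energy with zero-point energy above the separated molecules at ωB97M-V/def2-TZVP//B3LYP-D3(BJ)/def2-SVP in the gas phase. The next rung is a barrier of 8.6 kcal/mol in enthalpy above the separated molecules at ωB97M-V/def2-TZVP//B3LYP-D3(BJ)/def2-SVP in the gas phase.

The free energy of activation is the free-energy difference between the transition state and the starting molecules, the quantity that fixes the rate constant in transition state theory. The plain treatment of the vibrations gives a barrier of 23.3 kcal/mol in free energy (harmonic, 1 atm) above the separated molecules at ωB97M-V/def2-TZVP//B3LYP-D3(BJ)/def2-SVP in the gas phase. With the low modes handled differently, we have a barrier of 22.5 kcal/mol in free energy (low modes after Grimme, 1 atm) above the separated molecules at ωB97M-V/def2-TZVP//B3LYP-D3(BJ)/def2-SVP in the gas phase. Changing the standard state on the harmonic figure brings us to a barrier of 21.4 kcal/mol in free energy (harmonic, 1 M) above the separated molecules at ωB97M-V/def2-TZVP//B3LYP-D3(BJ)/def2-SVP in the gas phase. The same change on the other treatment brings us to a barrier of 20.7 kcal/mol in free energy (low modes after Grimme, 1 M) above the separated molecules at ωB97M-V/def2-TZVP//B3LYP-D3(BJ)/def2-SVP in the gas phase.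

Now we leave the structures alone and change the method. With the saddle point and the minima on both sides kept as optimised at B3LYP-D3(BJ)/def2-SVP, the barrier in electronic energy above the separated molecules in the gas phase comes to 6.1 kcal/mol at B3LYP-D3(BJ)/def2-SVP, 8.2 kcal/mol at B3LYP-D3(BJ)/def2-TZVP, 12.1 kcal/mol at M06-2X/def2-TZVP, 8.5 kcal/mol at PBE0-D3(BJ)/def2-TZVP and 8.4 kcal/mol at ωB97M-V/def2-TZVP. Written as steps from the level of the geometry, the entries read like this on our board: set against B3LYP-D3(BJ)/def2-SVP, B3LYP-D3(BJ)/def2-TZVP//B3LYP-D3(BJ)/def2-SVP raises the barrier, counted from the separated molecules, by 2.1 kcal/mol, both in electronic energy in the gas phase. Beside it we note that set against B3LYP-D3(BJ)/def2-SVP, M06-2X/def2-TZVP//B3LYP-D3(BJ)/def2-SVP raises the barrier, counted from the separated molecules, by 6.0 kcal/mol, both in electronic energy in the gas phase. The third entry is that set against B3LYP-D3(BJ)/def2-SVP, PBE0-D3(BJ)/def2-TZVP//B3LYP-D3(BJ)/def2-SVP raises the barrier, counted from the separated molecules, by 2.4 kcal/mol, both in electronic energy in the gas phase.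

Last comes the surrounding medium, with two solvents and two continuum models to take in turn. We begin with the clause that going from the gas phase to a conductor-like polarizable continuum model of acetonitrile at B3LYP-D3(BJ)/def2-SVP, in electronic energy, raises the barrier, counted from the separated molecules, by 3.1 kcal/mol. Next, going from the gas phase to the SMD (solvation model based on density) continuum model of acetonitrile at B3LYP-D3(BJ)/def2-SVP, in electronic energy, raises the barrier, counted from the separated molecules, by 2.4 kcal/mol. Then, going from the gas phase to a conductor-like polarizable continuum model of toluene at B3LYP-D3(BJ)/def2-SVP, in electronic energy, raises the barrier, counted from the separated molecules, by 1.6 kcal/mol. And finally, going from the gas phase to the SMD (solvation model based on density) continuum model of toluene at B3LYP-D3(BJ)/def2-SVP, in electronic energy, raises the barrier, counted from the separated molecules, by 1.6 kcal/mol.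

Where does the step lead? The path shows a reaction energy of -35.9 kcal/mol in electronic energy between the minima at the two ends of the path at B3LYP-D3(BJ)/def2-SVP in the gas phase. The step has a reaction energy of -44.7 kcal/mol in electronic energy between the minima at the two ends of the path at ωB97M-V/def2-TZVP//B3LYP-D3(BJ)/def2-SVP in the gas phase.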